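`FC(F)[C:6]1=[CH:1][C:8](=[O:4])[C:3](=[O:7])[O:9]1>>FC(F)[C:6]([CH:1]=[C:8]=[O:4])=[O:9].[C-:3]#[O+:7]`

`CCC(=O)[C:6]1=[CH:1][C:8](=O)[C:3](=[O:7])[O:9]1>>CCC(=O)[C:6]([CH:1]=[C:8]=O)=[O:9].[C-:3]#[O+:7]`

Taken from left to right as drawn, the one reaction is a loss of carbon monoxide from a furan-2,3-dione to an alpha-oxoketene and so is the other.

The single change between the two structures is the group on C6: a difluoromethyl group in the difluoromethyl member, a propanoyl group in the propanoyl member. On the left-hand side of each reaction stands one molecule, a five-membered ring made of C6, C1, C8, C3 and O9, with carbonyl groups on C8 and C3. On the right-hand side stand two molecules: an open-chain alpha-oxoketene and carbon monoxide. The ring is cut at two bonds, both on C3: O9-C3 breaks and C3-C8 breaks. C3 and O7 make up the carbon monoxide, and C3-O7 rises to a triple bond. In the chain, O9-C6 rises to a double bond, which gives a ketone at C6. C1-C6 drops to a single bond. C8-C1 rises to a double bond, which gives the ketene at C8. The right-hand side has no bond between atoms that were unbonded on the left-hand side. The changed group sits directly on C6, one of the atoms whose bonds change, on both sides: on a ring carbon on the left-hand side, on the ketone carbon on the right-hand side. In the propanoyl member, its carbonyl carbon is the atom attached to C6; in the difluoromethyl member, the attached atom is the carbon that bears the two fluorines.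

Reaction energies are ranked with their signs, the more negative being the lower, and not ranked at 1.0 kcal/mol or less apart; the level B3LYP-D3(BJ)/def2-SVP and the gas phase are common to the four reaction energies; the same structures, optimised at B3LYP-D3(BJ)/def2-SVP, are used for both kinds of energy, and the harmonic frequencies come from that level; one definition serves both members: right-hand side less left-hand side, taken between the separate, relaxed molecules of the two sides; each free energy is that of ideal gases at 1 atm and 298.15 K; two product molecules have more free motion than the one reactant had, and only the free energy counts that gain of entropy.

In electronic energy, 16.5 kcal/mol is computed as the reaction energy of the difluoromethyl member, 13.8 kcal/mol as that of the propanoyl member; the two differ by 2.7 kcal/mol, with the propanoyl member the lower.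

The difluoromethyl member's reaction energy in free energy amounts to 0.8 kcal/mol, the propanoyl member's to -1.4 kcal/mol: a difference of 2.2 kcal/mol, and the propanoyl member lies lower.

The difference, the propanoyl member's reaction energy less the difluoromethyl member's, is itself a reaction energy: that of a formal exchange, the propanoyl member's reaction run forwards and the difluoromethyl member's run backwards.

The difluoromethyl member's reaction energy shifts by -15.7 kcal/mol between electronic energy and free energy; the propanoyl member's shifts by -15.2 kcal/mol; the difference was -2.7 kcal/mol and becomes -2.2 kcal/mol: a change of 0.5 kcal/mol.

For this class the count runs over 341 pairs, which draw on 235 reactions: 0.3 kcal/mol is the median size of a difference's change, 15.7 kcal/mol that of a reaction energy's shift; in eight pairs out of ten the change is 0.6 kcal/mol or less; of 196 pairs with a lower member in electronic energy, that member is still the lower in free energy in 188, the other one in none, and the call is too close in 8; this pair is part of that count.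

For one more pair from the class, take the difference as it stands in electronic energy and use that value in free energy: eight pairs out of ten stay within 0.6 kcal/mol; the ranking is kept in 188 of 196 ranked pairs; the 0.3 kcal/mol of a difference compares with 15.7 kcal/mol for a reaction energy on its own: at least double; agreement between the two settings is counted; the accuracy of the harmonic treatment is a separate matter.

For this pair the rule is off by 0.5 kcal/mol, a miss within the 0.6 kcal/mol that covers eight pairs in ten; the propanoyl member stays the lower member, in electronic energy and in free energy.

How often such an estimate holds was counted on some computed cases of the class; for further cases it may hold less often.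

On the same geometries the more reliable ωB97M-V/def2-TZVP gives electronic reaction energies of +9.9 kcal/mol for the difluoromethyl member and +7.5 kcal/mol for the propanoyl member. In free energy that makes -5.8 kcal/mol for the difluoromethyl member, which is downhill, not uphill.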